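`C/[N:6]=[CH:9]/[C:7](C1CC1)=[CH:1]\[O:3][SiH:2](C)C>>C[N:6](/[CH:9]=[C:7](/C1CC1)[CH:1]=[O:3])[SiH:2](C)C`

`C/[N:6]=[CH:9]/[C:7](C)=[CH:1]\[O:3][SiH:2](C)C>>C[N:6](/[CH:9]=[C:7](/C)[CH:1]=[O:3])[SiH:2](C)C`

The two reactions shown share their class: either one, taken from left to right as drawn, is a 1,5-shift of a silyl group from oxygen to nitrogen.

The single change between the two structures is the group on C7: a cyclopropyl ring in the cyclopropyl member, a methyl group in the methyl member. On the left-hand side of each reaction stands an open chain of five atoms, N6, C9, C7, C1 and O3, with the dimethylsilyl group attached through Si2 to O3. On the right-hand side, Si2 is attached to N6, and the chain ends in an aldehyde group made up of C1 and O3. The right-hand side of both reactions has the N6-Si2 bond, which the left-hand side lacks, and the O3-Si2 bond is gone. C9-C7 rises to a double bond and C1-O3 rises to a double bond, while N6-C9 drops to a single bond and C7-C1 drops to a single bond. On both sides the changed group sits on C7, the middle atom of the chain. C7 belongs to the two carbon-carbon bonds that change, and it stands two bonds from N6 and two bonds from O3. Si2 is three bonds from C7 on each side.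

The level B3LYP-D3(BJ)/def2-SVP and the gas phase are common to the four reaction energies; a difference of 1.0 kcal/mol or less is too close to call; above that, the lower reaction energy is the more negative or less positive one; structures are not part of the comparison: reactants and products are those of B3LYP-D3(BJ)/def2-SVP, and so are the harmonic frequencies; either member's reaction energy is a difference between the reactant and the product, each at its lowest located minimum: right-hand side less left-hand side; in the free energies the temperature is 298.15 K and each molecule is an ideal gas at 1 atm. The cyclopropyl member's reaction energy in electronic energy amounts to 0.1 kcal/mol, the methyl member's to 0.9 kcal/mol, 0.8 kcal/mol from each other: no lower member is named. The cyclopropyl member has a reaction energy of 1.8 kcal/mol in free energy, the methyl member one of 2.9 kcal/mol; the two differ by 1.1 kcal/mol, with the cyclopropyl member the lower. On paper, the methyl member's reaction forwards and the cyclopropyl member's backwards add up to an exchange, whose energy is the methyl member's reaction energy less the cyclopropyl member's. As the kind of energy changes, the cyclopropyl member's reaction energy shifts by +1.7 kcal/mol, the methyl member's by +2.0 kcal/mol; the difference was +0.8 kcal/mol and becomes +1.1 kcal/mol: a change of 0.3 kcal/mol. For this class the count runs over 32 pairs, which draw on 35 reactions: the median sizes are 1.3 kcal/mol for the shift of a reaction energy and 0.2 kcal/mol for the change of a difference; in eight pairs out of ten the change stays at 0.6 kcal/mol or less; a lower member is named in electronic energy in 20 pairs; in free energy that member stays lower in 17, gives way in none, and the call is too close in 3; this pair was itself counted. Looking ahead to the next pair of this class, the difference in free energy can be put equal to the one in electronic energy, a rule that is off by 0.6 kcal/mol or less eight times out of ten; in 17 of the 20 ranked pairs the lower member stays the same; the 0.2 kcal/mol of a difference compares with 1.3 kcal/mol for a reaction energy on its own: at least double; whether the harmonic treatment is right in itself, these counts do not say. The rule, applied to this pair, misses by 0.3 kcal/mol, within the 0.6 kcal/mol allowed; no ranking can be given in electronic energy; in free energy the cyclopropyl member is the lower.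

How often such an estimate holds was counted on some computed cases of the class; for further cases it may hold less often.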